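On seeing `c1cccc(Cc2ccc(cc2)O[C@@H]([C@@]([NH+:7]2CCCC2)(OCC(F)(F)F)[O-:1])Cc2ccccc2)c1.[nH:6]1[c:4](=[O:10])cccc1>>c1cc(Cc2ccccc2)ccc1O[C@@H]([C@]([N:7]1CCCC1)([OH:1])OCC(F)(F)F)Cc1ccccc1.c1ccc[n:6][c:4]1[OH:10]`, the forecaster reasoned that the pyridone would bridge the two charged ends of the substrate. It pictured a closed cycle running through both molecules.

The drawing can be read directly. In the substrate, one carbon bears O1 with a formal negative charge and N7 with a formal positive charge, and H7 sits on N7. That carbon also bears an oxygen with a trifluoroethyl group and a carbon side chain. In the pyridone, H6 sits on N6, and O10 is double-bonded to C4, a neighbour of N6. Bonds O1-H6 and H7-O10 form, bonds N7-H7 and N6-H6 break, and O10-C4 turns into a single bond. The product side carries no formal charge on O1 or N7. The step is a proton relay via 2-pyridone that turns a zwitterionic tetrahedral adduct into the neutral form.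

The forecaster reasoned that the separated charges should be strongly destabilising. It expected their removal to release a great deal of energy. The forecaster judged that the reactants should lie prearranged for the cycle. A strongly downhill, prearranged step should have a low barrier. The main cost should be stretching the two bonds and aligning the cycle. The forecaster thought that the charged reactant would be only shallowly bound, and it reasoned that this should keep the barrier down.

For the geometry, the forecaster argued that O1 would supply the strongest driving force, so that H6 should shift sooner than H7. It expected N6-H6 to be clearly stretched at the saddle point. N7-H7 should be only slightly elongated there, since H7 should move later.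

OrbMol v2 (a neural network potential) gave the energies and geometries. Gas-phase electronic energy is meant, measured from the starting minimum, except where stated; at the start of the path the molecules form one complex.

How high does the saddle point lie? The calculation arrives at a barrier that comes to 5.5 kcal/mol. The blind forecast of 3.0 kcal/mol for the barrier turned out 2.5 kcal/mol too low. Next comes a reaction energy of -0.8 kcal/mol between the minima at either end, with the products together as one complex. At this level, and between these two complexes, the step releases less energy than the forecaster expected. A single initial conformer lies behind the barrier.

What does the saddle point look like, bond by bond? The bond forming on the substrate's oxygen appears as O1-H6 measuring 1.12 Å in the transition state, beside O1-H6 of length 1.00 Å at the product end. The one forming on the pyridone's oxygen appears as H7-O10 measuring 1.44 Å at the saddle point, beside H7-O10 measuring 1.00 Å at the end of the path. H7-O10 at the transition state, 1.44 Å, is longer than O1-H6, 1.12 Å.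

Bond orders are Wiberg values, taken from GFN2-xTB. The two forming bonds show a bond order of 0.54 for O1-H6 in the transition structure and a bond order of 0.23 for H7-O10. The two breaking bonds show a bond order of 0.64 for N7-H7 and a bond order of 0.32 for N6-H6. The carbon-oxygen bond of the pyridone shows a bond order of 1.37 for O10-C4.

Now the two breaking bonds in ångström. On the substrate's nitrogen the optimised structures have N7-H7 measuring 1.04 Å in the path's first minimum and N7-H7 measuring 1.12 Å in the transition structure. The guess of 1.12 Å for N7-H7 turned out right to the printed digit. On the pyridone's nitrogen they have N6-H6 measuring 1.05 Å in the path's first minimum and N6-H6 measuring 1.39 Å at the transition state. The forecast of 1.30 Å for N6-H6 turned out 0.09 Å too short. The potential approximates ωB97M-V/def2-TZVPD. A correction fitted to DFT on steps of this kind lowered the energy of the saddle point by three tenths of a kcal/mol.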